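`COC/[C:2]([CH3:9])=[CH:5]/[C:1](C)=[O:8]`

Bonds to track: H9-O8 and H9-C9, in `COC/[C:2]([CH3:9])=[CH:5]/[C:1](C)=[O:8]>>COC[C:2](=[CH2:9])/[CH:5]=[C:1](/C)[OH:8]`. The step drawn here, read from left to right, is a [1,5] sigmatropic shift of hydrogen from a methyl group, cis to the carbonyl group, to the oxygen of an enone or enal, giving a dienol.

Left side: an enone. Its carbonyl carbon C1 carries O8, a methyl group and C5, and O8 is bonded to C1 alone. C5 bears one hydrogen and is double-bonded to C2. C2 holds the methoxymethyl group, trans to C1, and the methyl carbon C9, which carries H9. Right side: a dienol, with the open chain C9, C2, C5, C1, O8. H9-O8 is the new bond, making O8 a hydroxyl oxygen on C1. H9-C9 is gone, leaving C9 as a methylene end on C2. C9-C2 rises to a double bond, and C5-C1 rises to a double bond. C2-C5 drops to a single bond, and C1-O8 drops to a single bond. As drawn, O8 stands cis to C2 across C5-C1.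

Each reaction energy is taken between the reactant and the product, each at its lowest located minimum; the comparison is of electronic energies in the gas phase; the geometries come from B3LYP-D3(BJ)/def2-SVP and stay the same at both levels. At M06-2X/def2-TZVP this step's reaction energy is 4.0 kcal/mol; at ωB97M-V/def2-TZVP it is 6.0 kcal/mol; the shift is +2.0 kcal/mol. For this class (153 counted steps), the shift has a median of +1.8 kcal/mol, eight of ten from +1.5 kcal/mol to +2.0 kcal/mol; among those counted, this step lies at the upper end of that span. On a further step of the class, the class's rule gives its reaction energy at ωB97M-V/def2-TZVP as the one at M06-2X/def2-TZVP plus 1.8 kcal/mol, usually to within 0.3 kcal/mol (how far the span above reaches from its median); what the margin covers is the shift's spread among the counted steps, not the error of either level. For this step the rule yields 4.0 kcal/mol plus 1.8 kcal/mol, that is 5.8 kcal/mol, against 6.0 kcal/mol at ωB97M-V/def2-TZVP; 0.2 kcal/mol apart, inside the margin.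

How often such an estimate holds was counted on some computed cases of the class; for further cases it may hold less often.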